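For the step `CS[C:5](=[S:6])[O:2][C@@H:7](C)[CH2:1]C#N>>CS[C:5]([SH:6])=[O:2].C/[CH:7]=[CH:1]/C#N`, which bonds change, how high is the barrier, and what does the transition state look like?

First the forecaster pictured a ring of six atoms at the transition state, in which S6 would take H1 from C1 while C7-O2 would break. The drawing allows such a ring. C1 carries H1 and the cyano group. C7 carries the methyl group and O2, and it is joined to C1. O2 is joined to C5, and C5 holds the methylthio group and the double bond to S6. Going round from H1, the atoms are C1, C7, O2, C5 and S6, and the new bond H1-S6 closes the loop. Two bonds break, H1-C1 and C7-O2, and one forms, H1-S6. Read from the drawn products, C1-C7 rises to a double bond, O2-C5 rises to a double bond, and C5-S6 drops to a single bond. The two products are `CSC(=O)S` and `C/C=C/C#N`.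

The forecaster reasoned that the cyano group on C1 would stabilise negative charge developing at that carbon. It reasoned that this effect should ease the removal of H1 and should lower the barrier against the same step without that group. The forecaster expected some carbanionic character at C1 in the transition state. It thought that the methyl group on C7 would give some help to a partial positive charge at that carbon. The forecaster judged that C7-O2 should be stretched but should stop short of being nearly broken. The forecaster pictured H1 roughly midway between C1 and the large sulfur acceptor. It argued that the hydrogen should be well along in its transfer and that the carbon-oxygen bond should have gone less far. The forecaster concluded that these should balance and that the transition state should be central overall.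

The step drawn here, read from left to right, is a Chugaev elimination.

Now to the energies. The level is ωB97M-V/def2-TZVP//B3LYP-D3(BJ)/def2-SVP in the gas phase and the energies are given in electronic energy, unless something else is named; a barrier is counted from the reactant at its lowest located minimum. The path has a single stage. The two ends of the step are related by a 12.4 kcal/mol reaction energy in electronic energy between the separate, relaxed molecules of the two sides at ωB97M-V/def2-TZVP//B3LYP-D3(BJ)/def2-SVP in the gas phase. For the climb itself the calculation gives a 42.1 kcal/mol barrier in electronic energy above the reactant at its lowest located minimum at ωB97M-V/def2-TZVP//B3LYP-D3(BJ)/def2-SVP in the gas phase. The blind forecast of 32.0 kcal/mol for the barrier in electronic energy above the reactant at its lowest located minimum at ωB97M-V/def2-TZVP//B3LYP-D3(BJ)/def2-SVP in the gas phase lies 10.1 kcal/mol under the calculated value.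

Now the geometry, beginning with the carbon-hydrogen bond on the cyano-bearing carbon. The path runs from H1-C1 measuring 1.10 Å at the reactant end of the path to H1-C1 measuring 1.31 Å at the transition state. The forecast of 1.35 Å for H1-C1 is 0.04 Å longer than the calculated value and counts as a hit.

The carbon-oxygen bond comes next. It starts from C7-O2 measuring 1.45 Å at the reactant end of the path and reaches C7-O2 measuring 2.01 Å at the transition state. The forecast of 1.95 Å for C7-O2 is 0.06 Å shorter than the calculated value and counts as a hit.

On the sulfur side, the optimised structure has H1-S6 measuring 1.71 Å, and the path ends with H1-S6 measuring 1.37 Å at the product end of the path. The twist about the carbon-carbon bond of the ring appears as an angle H1-C1-C7-O2 of -24° at the transition state.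

Charges and bond orders remain. Bond orders are Wiberg bond orders in the IAO basis and charges are IAO charges, at B3LYP-D3(BJ)/def2-SVP. On the oxygen that stays with C5, the calculation has a charge of -0.31 e on O2 at the reactant end of the path and a charge of -0.41 e on O2 at the transition state. On the sulfur that receives the hydrogen, it has a charge of -0.19 e on S6 at the reactant end of the path and a charge of -0.16 e on S6 at the transition state.

The saddle point itself has H1-S6 with a bond order of 0.41, H1-C1 with a bond order of 0.49 and C7-O2 with a bond order of 0.34. The bond order of H1-C1 at the transition state, 0.49, is larger than that of C7-O2, 0.34. Elsewhere in the ring stand C1-C7 with a bond order of 1.26 at the transition state, O2-C5 with a bond order of 1.50 and C5-S6 with a bond order of 1.28.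

How far has each of the drawn bonds come? H1-S6 has made 45% of its change in bond order. H1-C1 has made 46% of its change in bond order. C7-O2 has made 62% of its change in bond order. By this measure C7-O2 is ahead of the hydrogen transfer, so the forecaster's guess that it would have gone less far does not hold. On average the three forming and breaking bonds stand at 51% of their change in bond order. The same structure has a synchronicity of 0.89 at the transition state. The blind forecast that the transition state would be central holds: the saddle point is central.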